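`CS(=O)(=O)[C:2](C)=[CH2:6].C[C:1](=[O:4])[O:3][OH:7]>>CS(=O)(=O)[C@:2]1(C)[CH2:6][O:7]1.C[C:1]([OH:4])=[O:3]`

`CS(=O)(=O)[C:2](C)=[CH2:6].FC(F)(F)[C:1](=[O:4])[O:3][OH:7]>>CS(=O)(=O)[C@@:2]1(C)[CH2:6][O:7]1.FC(F)(F)[C:1]([OH:4])=[O:3]`

The two reactions shown share their class: either one, taken from left to right as drawn, is an epoxidation of an alkene by a peracid (the Prilezhaev reaction).

Both members have one alkene in common on the left-hand side: C2 carries a methylsulfonyl group and a methyl group, and C6 is a methylene end. The partner of the alkene in each member is a peracid, in which C1 is double-bonded to O4 and single-bonded to O3, and the chain continues from O3 to O7 and on to H7. The right-hand side of each member holds an epoxide and a carboxylic acid. The epoxide is a three-membered ring. Its ring atoms are C2, C6 and O7, and the acid is built on C1. Three bonds are new on the right-hand side: C6-O7, C2-O7 and H7-O4. Two bonds are gone: O7-H7 and O7-O3. C6-C2 drops to a single bond, C1-O4 drops to a single bond, and O3-C1 rises to a double bond. The one group that is changed is the substituent on C1: a methyl group in the methyl member, a trifluoromethyl group in the trifluoromethyl member. On both sides it is bonded to C1 itself, an atom whose bonds to O3 and O4 change. On the left-hand side, three bonds separate the group from O7. On the right-hand side, the group stands in the acid, a separate molecule from the ring.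

Reaction energies are ranked with their signs, the more negative being the lower, and not ranked at 1.0 kcal/mol or less apart; the structures of reactants and products were optimised once, at B3LYP-D3(BJ)/def2-SVP, and both levels use them; neither the kind of energy nor the medium changes: each number is an electronic reaction energy in the gas phase; either member's reaction energy is a difference between the separate, relaxed molecules of the two sides: right-hand side less left-hand side.

For the reaction energy at M06-2X/def2-TZVP the calculation returns -52.9 kcal/mol for the methyl member and -56.4 kcal/mol for the trifluoromethyl member; the difference comes to 3.5 kcal/mol, and the lower value belongs to the trifluoromethyl member.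

Taken at ωB97M-V/def2-TZVP, the reaction energy is -49.7 kcal/mol in the methyl member's case and -53.1 kcal/mol in the trifluoromethyl member's: the trifluoromethyl member is lower in reaction energy by 3.4 kcal/mol.

The difference, the trifluoromethyl member's reaction energy less the methyl member's, is itself a reaction energy: that of a formal exchange, the trifluoromethyl member's reaction run forwards and the methyl member's run backwards.

As the level changes, the methyl member's reaction energy shifts by +3.2 kcal/mol, the trifluoromethyl member's by +3.3 kcal/mol: the difference goes from -3.5 kcal/mol to -3.4 kcal/mol, a change of 0.1 kcal/mol.

The count for this class covers 570 pairs built from 412 reactions: a reaction energy shifts by 3.1 kcal/mol in the median, a difference by 0.1 kcal/mol (sizes only); eight in ten differences change by 0.4 kcal/mol at most; for the 315 pairs that can be ranked at M06-2X/def2-TZVP, the ranking at ωB97M-V/def2-TZVP is the same in 292, reversed in none and too close to call in 23; that count includes this pair.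

For one more pair from the class, carry the difference at M06-2X/def2-TZVP over unchanged; eight times out of ten the difference at ωB97M-V/def2-TZVP lies within 0.4 kcal/mol of that; of the 315 ranked pairs the ranking survives in 292; the 0.1 kcal/mol of a difference compares with 3.1 kcal/mol for a reaction energy on its own: at least double; the counts compare one setting with the other and give no verdict on either level.

For this pair the rule is off by 0.1 kcal/mol, a miss within the 0.4 kcal/mol that covers eight pairs in ten; the ranking is the same both times: the trifluoromethyl member lies lower at M06-2X/def2-TZVP and at ωB97M-V/def2-TZVP.

How often such an estimate holds was counted on some computed cases of the class; for further cases it may hold less often.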